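`CC[c:3]1o[cH:4][c:2](N)[cH:8]1`

As drawn, each of the four reactants is a five-membered ring of one oxygen and four carbons, with an amino group on C2 and a hydrogen on C4 and on C8. The oxygen sits between C3 and C4. C3 carries the one group that differs from member to member. The ethyl member, `CC[c:3]1o[cH:4][c:2](N)[cH:8]1`, shows the layout, and its whole change reads `CC[c:3]1o[cH:4][c:2](N)[cH:8]1>>CC[C:3]12O[CH:4]1[C:2](N)=[CH:8]2`.

The bond that all members share is C3-C4, which forms across the ring. Both of these carbons are already joined to the ring oxygen, so a three-membered ring of C3, C4 and oxygen closes. On the other side a four-membered ring of C2, C3, C4 and C8 results. In the drawn product, C3 is bonded to the oxygen, to C4, to C8 and to its own group, and bears no hydrogen. The varied group therefore stands directly on one of the two atoms that make the new bond. Three members attach a carbon there: ethyl, then tert-butyl in `CC(C)(C)c1cc(N)co1`, then methyl in `Cc1cc(N)co1`. The amino member, `Nc1coc(N)c1`, attaches a nitrogen, and this ring then holds two amino groups.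

From the structures alone, the forecaster reasoned that the three alkyl members should differ only slightly. It reasoned that a larger group on C3 would ease the closure, since the ring angle at that carbon should shrink and the group would be pushed away from the rest of the ring. Tert-butyl was therefore expected to have a lower barrier than ethyl, and ethyl was expected to come marginally under methyl. The forecaster thought the amino member different in kind. It reasoned that the nitrogen lone pair could support a developing electron deficiency at a carbon also bonded to oxygen, and that this support would increase toward the product. The forecaster argued that the strong donor should also reduce the ring stabilisation to be given up. The amino member was thus expected to have the lowest barrier of the four.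

For the energies one convention applies: what follows is electronic energy at ωB97M-V/def2-TZVP on geometries from B3LYP-D3(BJ)/def2-SVP in the gas phase wherever nothing else is named, with each barrier counted from the minimum at the reactant end of the path. On the ranking of the four barriers, the blind forecast that the barriers would rise in the order the amino member, the tert-butyl member, the ethyl member and the methyl member holds as far as the calculation tells them apart: in rising order of the barrier in electronic energy above the minimum at the reactant end of the path at ωB97M-V/def2-TZVP//B3LYP-D3(BJ)/def2-SVP in the gas phase: the amino member, 75.1 kcal/mol; the ethyl member, 89.8 kcal/mol, and the tert-butyl member, 89.9 kcal/mol, and the methyl member, 90.2 kcal/mol, about the same. Across the four members the calculation returns a range of 15.1 kcal/mol between the lowest and the highest value of the barrier in electronic energy above the minimum at the reactant end of the path at ωB97M-V/def2-TZVP//B3LYP-D3(BJ)/def2-SVP in the gas phase in the series. On the energies of the geometry level itself the corresponding figure is a range of 15.3 kcal/mol between the lowest and the highest value of the barrier in electronic energy above the minimum at the reactant end of the path at B3LYP-D3(BJ)/def2-SVP in the gas phase in the series.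

What does the other end of the path cost? For the first of the alkyl members the computed result is a reaction energy for the ethyl member of 56.8 kcal/mol in electronic energy between the minima at the two ends of the path at ωB97M-V/def2-TZVP//B3LYP-D3(BJ)/def2-SVP in the gas phase. The nitrogen-bearing ring shows a reaction energy for the amino member of 57.9 kcal/mol in electronic energy between the minima at the two ends of the path at ωB97M-V/def2-TZVP//B3LYP-D3(BJ)/def2-SVP in the gas phase.

How long is the new bond at the saddle point? The optimised structures give the answer, in rising order of the length of C3-C4 at the transition state: the amino member, 1.81 Å; the ethyl member, 1.96 Å, and the methyl member, 1.96 Å, and the tert-butyl member, 1.96 Å, about the same.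

A length says nothing about electrons, and for those a definition is needed: the bond orders are of Wiberg's kind, in the IAO basis and the charges are IAO charges, at B3LYP-D3(BJ)/def2-SVP. Counted that way, the members stand in rising order of the share of its change in bond order that C3-C4 has made at the transition state: the ethyl member, 39%, and the tert-butyl member, 39%, and the methyl member, 40%, about the same; the amino member, 47%. The position along the path is classified member by member: the transition state of the ethyl member is early, and the transition state of the tert-butyl member is early. For the remaining two, the transition state of the methyl member is central, and the transition state of the amino member is central.

The last quantity to ask about is the charge on the two atoms that join. At the carbon that bears the varied group the members come in rising order of the charge on C3 at the transition state: the ethyl member, 0.37 e, and the tert-butyl member, 0.37 e, and the methyl member, 0.38 e, about the same; the amino member, 0.42 e. At its partner across the oxygen they come in rising order of the charge on C4 at the transition state: the ethyl member, -0.27 e, and the methyl member, -0.27 e, and the tert-butyl member, -0.27 e, about the same; the amino member, -0.24 e.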